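The forecaster had the two structures, the bonds that change, the level and the medium to go on, and it had no number from the calculation. The step in front of it is this: `[CH2:6]=[S+:3][O-:1].CN(C)C(=O)[C:8]#[CH:9]>>CN(C)C(=O)[C:8]1=[CH:9][O:1][S:3][CH2:6]1`. The step drawn here, read from left to right, is a 1,3-dipolar cycloaddition of a sulfine (a thiocarbonyl oxide) to an alkyne. Partner A is `[CH2:6]=[S+:3][O-:1]`, which bears O1, S3 and C6, and partner B is `[CH:9]#[C:8]C(=O)N(C)C`, which bears C8 and C9.

In the drawing, C6 is the carbon at one end of partner A and O1 the oxygen at the other, with S3 between them. C8 carries the dimethylamide group, and C9 is the terminal carbon of the triple bond. Two bonds form, C6-C8 and O1-C9, and these close a five-membered ring of O1, S3, C6, C8 and C9. C8-C9 drops to a double bond, and C6-S3 drops to a single bond.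

The forecaster reasoned that the amide group would polarise the triple bond and pull electron density out of it. It expected partner A to act as the nucleophile. The forecaster reasoned that the large frontier orbital would sit at C6, so the new carbon-carbon bond should be the more advanced one. It expected the oxygen-carbon bond to trail considerably. The forecaster concluded that C6-C8 would be the shorter forming bond at the transition state and O1-C9 the longer one. The forecaster judged that sulfines would be weak dipoles and that alkynes would be reluctant partners because their carbons would have to bend. It thought the amide group would lower the barrier somewhat and not dramatically. From these points it guessed a barrier above the complex of the two partners. The forecaster reasoned that the step would be strongly exothermic, which would put the transition state early on the path.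

Now the calculation. The saddle point it locates has a single imaginary frequency of 475i cm-1. The optimised structure there has a C6-C8 distance of 2.26 Å at the transition state, and the forecast of 2.20 Å for C6-C8 is 0.06 Å shorter than the calculated value and counts as a hit. On the oxygen side stands an O1-C9 distance of 2.06 Å; the forecast of 2.50 Å for O1-C9 is 0.44 Å longer than the calculated value. The guess that C6-C8 would be the shorter forming bond does not hold: O1-C9 is the shorter one. The new ring at the other end of the path has a C6-C8 distance of 1.52 Å at the product end of the path and an O1-C9 distance of 1.34 Å.

To judge how far the bonds have come, one convention is needed: charges are IAO charges and bond orders are Wiberg bond orders in the IAO basis, at B3LYP-D3(BJ)/def2-SVP. The two forming bonds carry a bond order of 0.31 for C6-C8 at the transition state and a bond order of 0.34 for O1-C9. The bonds inside the partners stand at a bond order of 1.42 for C6-S3, a bond order of 2.44 for C8-C9 and a bond order of 1.15 for S3-O1. On average the two forming bonds stand at 30% of their change in bond order. As to where the saddle point sits on the path, the blind forecast that the transition state would be early holds: the transition state is early.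

The energies come next, and energies are given in electronic energy at ωB97M-V/def2-TZVP//B3LYP-D3(BJ)/def2-SVP in the gas phase, unless something else is named, and a barrier is counted from the complex of the two partners. The step as a whole comes with a reaction energy of -47.8 kcal/mol in electronic energy between the minima at the two ends of the path at ωB97M-V/def2-TZVP//B3LYP-D3(BJ)/def2-SVP in the gas phase. Bending the molecules into their saddle-point shapes has a price: the electronic distortion energy of partner A at B3LYP-D3(BJ)/def2-SVP in the gas phase, 11.2 kcal/mol, is larger than that of partner B, 8.8 kcal/mol. Once distorted, the two partners meet with an electronic interaction energy of -11.4 kcal/mol between the two distorted partners at the transition state at B3LYP-D3(BJ)/def2-SVP in the gas phase. The 11.2 kcal/mol of electronic energy to distort partner A, the 8.8 kcal/mol of electronic energy to distort partner B and the electronic interaction energy of -11.4 kcal/mol between them add up to the barrier of 8.6 kcal/mol in electronic energy above the separated molecules at B3LYP-D3(BJ)/def2-SVP in the gas phase. The final climb to name is a barrier in electronic energy above the complex of the two partners at ωB97M-V/def2-TZVP//B3LYP-D3(BJ)/def2-SVP in the gas phase that comes to 25.0 kcal/mol. The blind forecast of 14.0 kcal/mol for the barrier in electronic energy above the complex of the two partners at ωB97M-V/def2-TZVP//B3LYP-D3(BJ)/def2-SVP in the gas phase lies 11.0 kcal/mol under the calculated value.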